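What do the reacting atoms carry in this step, and what correction belongs on its reaction energy?

Let us begin with the drawing, `C[S@H+:2][Si-:3](c1ccncc1)c1ccncc1>>C[S:2][SiH:3](c1ccncc1)c1ccncc1`, where a methyl group sits on S2 and two pyridine rings sit on Si3, each a six-membered ring with one nitrogen, joined to silicon through the carbon opposite that nitrogen.

As drawn, from left to right, this step is a shift of a hydrogen from sulfur to silicon in the Lewis adduct of a silylene with a single thiol molecule, the second half of the insertion into the S-H bond, computed in the gas phase.

Take the left side slowly. It is one molecule, and its sulfur and silicon are bonded to each other. Formal charges stand on both of them: plus on S2, minus on Si3, and the molecule as a whole is neutral. H2 is bonded to S2 there. As drawn, S2 has three bonds, and Si3 also has three. Each of the two also has one lone pair, which the drawing leaves implied.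

Now the right side. It is again one molecule, built from the same atoms, and it carries no formal charge anywhere. One bond is new there, between silicon and hydrogen: Si3-H2 forms. One bond is gone, between sulfur and hydrogen: S2-H2 breaks. Si3 has four bonds on this side, and S2 has two. Sulfur there has two lone pairs and silicon none.

The two reaction energies told here are taken between the reactant and the product, each at its lowest located minimum, as the product side's energy less the reactant side's; the level is B3LYP-D3(BJ)/def2-SVP in the gas phase, for geometries and harmonic frequencies too; in this class one molecule becomes another. This step's reaction energy is -45.7 kcal/mol in electronic energy and -45.5 kcal/mol with zero-point energy: a correction of +0.2 kcal/mol. The correction is a change in zero-point energy, the energy that every vibration keeps even at absolute zero: no molecule is gained or lost here, so the correction reflects stiffer or softer vibrations, not more or fewer of them. Taking every class together, over 17,607 computed steps in which one molecule becomes another, none larger than 26 non-hydrogen atoms, the corrections have their median at 0.0 kcal/mol; -0.9 kcal/mol to +1.9 kcal/mol holds four in five; a step of an unknown class can go by the rule by the count of molecules: its electronic reaction energy alone, with a margin of 1.9 kcal/mol. For the 141 steps counted in this class alone the correction has a median of +0.8 kcal/mol and spans +0.7 kcal/mol to +1.0 kcal/mol in four cases of five; the step told here stands under that range. The class's rule gives a further step's reaction energy with zero-point energy as its electronic reaction energy plus 0.8 kcal/mol, and its margin is 0.2 kcal/mol, and at least four in five of the counted corrections lie that near the median; both margins are on the correction between the two kinds of energy, neither on the level's own error. Worked on this step, the rule by the count of molecules keeps -45.7 kcal/mol; the calculation has -45.5 kcal/mol; the two lie 0.2 kcal/mol apart, inside the count's margin of 1.9 kcal/mol. By the class's rule the estimate is -45.7 kcal/mol plus 0.8 kcal/mol, or -44.9 kcal/mol: a gap of 0.6 kcal/mol to the computed -45.5 kcal/mol, outside that rule's margin of 0.2 kcal/mol; on this step the rule by the count of molecules is the closer of the two.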